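`N/[N:5]=[C:2](\[O-])[N+:6](N)(N)[CH3:3]`

To the forecaster, the step was an internal methyl transfer in which N5 would act as the nucleophile and N6 as the leaving group. The forecaster reasoned that the negative charge drawn on the oxygen would be shared with N5. It reasoned further that the positive charge on N6 should make that nitrogen ready to give up the methyl carbon. The forecaster judged that the cancelling of the two formal charges would make the product side the favourable one in energy.

The structures themselves can be read plainly. The reactant `N/[N:5]=[C:2](\[O-])[N+:6](N)(N)[CH3:3]` carries a formal positive charge on N6 and a formal negative charge on the oxygen bound to C2. N6 bears the methyl carbon C3 and two amino groups, and it is bonded to C2. N5 is drawn doubly bonded to C2 and bears one amino group. In the product `N[N:5]([C:2](=O)[N:6](N)N)[CH3:3]` no formal charges remain, the oxygen is drawn doubly bonded to C2, and the methyl group stands on N5. Between the two pictures C3-N5 forms and C3-N6 breaks. N5 and N6 are both bonded to C2, so the reacting atoms C3, N6, C2 and N5 make up a ring of four atoms at the transition state.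

That ring was the centre of the forecaster's argument on the barrier. The forecaster thought that C3 would want the incoming and the departing nitrogen in line. It reasoned that the small ring would force an acute angle at C3 instead, so that both partial bonds should be long and weak. The forecaster concluded that this geometric penalty would outweigh the help expected from the relief of charge, and it guessed the barrier from that balance.

On the geometry, the forecaster expected the two partial bonds to be alike in length. It reasoned that the favourable energy of reaction would pull the saddle point somewhat toward the reactant, so that the breaking bond should be the shorter of the two. The forecaster pictured the methyl group as flattened between the two nitrogens and guessed a central transition state.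

The saddle point and the energies are the RGD1 data set's: electronic energies at B3LYP-D3/TZVP in the gas phase, each side as the set optimised it. The set assigned the saddle point to this reaction with a trained classifier and reports no path followed from it at a DFT level. Bond orders (Wiberg, IAO basis) and IAO charges are ours, at B3LYP-D3(BJ)/def2-SVP on the set's geometries.

At the saddle point the calculation gives C3-N5 at 2.23 Å and C3-N6 at 2.10 Å at the transition state. The corresponding bond orders are a C3-N5 bond order of 0.34 and a C3-N6 bond order of 0.41. On how far each bond has come: C3-N5 has made 34% of its change in bond order, and C3-N6 has made 58% of its change in bond order. For the pair as a whole, the two forming and breaking bonds have made 46% of their change in bond order on average. The two bonds from C2 to the nitrogens respond as well, and the calculation gives an N6-C2 bond order of 0.84 and an N5-C2 bond order of 1.43. The charges on the three atoms that exchange the methyl group are 0.04 e on N6, -0.25 e on C3 and -0.28 e on N5.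

For the energies, the calculation gives a 52.9 kcal/mol barrier above the reactant. The two sides differ by a reaction energy of -21.3 kcal/mol. The back reaction faces a reverse barrier of 74.3 kcal/mol above the product.

The verdicts can now be taken item by item. On the forming bond: the blind forecast of 2.05 Å for C3-N5 at the transition state is 0.18 Å shorter than the calculated value. On the breaking bond: the forecast of 1.95 Å for C3-N6 is 0.15 Å shorter than the calculated value and counts as a hit. On the position of the saddle point: the blind forecast that the transition state would be central holds: the saddle point is central. On the height of the barrier: the blind forecast of 35.0 kcal/mol for the barrier lies 17.9 kcal/mol under the calculated value.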